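Which groups sit on and next to the reacting atoms? The drawing answers that: `CC(=O)c1c(O[C@@H]2O[C@H](CO)[C@@H](O)[C@H](O)[C@H]2O)c[c:2]c(OC[CH:1]=[CH2:3])c1CCc1ccc(O)cc1>>CC(=O)c1c(O[C@@H]2O[C@H](CO)[C@@H](O)[C@H](O)[C@H]2O)c[c:2]2c(c1CCc1ccc(O)cc1)OC[C@H:1]2[CH2:3]`.

On the left, C2 is the aryl ring carbon with the unpaired electron, and it bears no hydrogen. One ring neighbour of C2 bears the allyl ether oxygen. That oxygen is bonded to a methylene carbon, which carries C1, and C1 is double-bonded to the terminal carbon C3. The other ring neighbour of C2 bears a hydrogen. Further round the ring stand the sugar-bearing oxygen, the acetyl group and the two-carbon chain to the phenol ring.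

Which bonds change? C1-C2 forms, and nothing is drawn as breaking. C3-C1 turns into a single bond, and on the right C3 is a methylene carbon with the unpaired electron, attached to the new ring at C1.

The change drawn is a closure of a five-membered ring by an aryl radical on an allyl group.

How long is the double bond on the left of the drawing? The computation finds C3-C1 measuring 1.32 Å in the path's first minimum.

How far apart are C1 and C2 at the saddle? The structure there shows C1-C2 at 2.32 Å at the saddle point, alongside C3-C1 at 1.34 Å at the transition state.

And once the ring has closed? The two bonds then stand at C1-C2 at 1.52 Å in the path's last minimum and C3-C1 at 1.48 Å at the path's end.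

How high is the step, and where does it finish? For the energies, the measure is gas-phase electronic energy, from the starting minimum.

OrbMol v2 (a neural network potential) supplied energies and structures.

Ring closure here comes with a barrier of 2.4 kcal/mol. The path started from one initial conformer.

For the whole step, the figure is a -34.0 kcal/mol reaction energy between the minima at either end. The potential imitates ωB97M-V/def2-TZVPD.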